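On seeing `c1cncc([C:1]2=[CH:4][CH2:6]C[CH2:5]2)c1>>c1cncc([C:1]2=[CH:5]C[CH:6]=[CH:4]2)c1.[H][H]`, the forecaster reasoned that both hydrogens would leave the ring in a single event. As drawn, from left to right, this step is a loss of dihydrogen from a five-membered ring (a 1,4-elimination across the ring). The ring bears the pyridyl group on C1, and C1 is double-bonded to C4 as drawn. C5 is joined to C1 and C6 is joined to C4, and each of these two carbons carries one of the departing hydrogens. One ring carbon without a label links C5 and C6 and keeps its place. H5-C5 and C6-H6 break, and H5-H6 forms. In the product C5-C1 and C4-C6 are drawn as double bonds, and C1-C4 drops to a single bond.

The forecaster reasoned that the pyridine ring would give no lone-pair assistance at C5 or C6. It expected the change from a ring with one double bond to a diene plus dihydrogen to be uphill in enthalpy. It reasoned that the freed molecule would win back part of that as entropy, and that the step would stay uphill. The forecaster argued that two strong carbon-hydrogen bonds would have to be largely broken before the new bond was complete, and that this cost would set the barrier. It pictured a compact arrangement with a short forming bond and long breaking bonds. The forecaster concluded that an uphill step would have a transition state resembling the products. It expected a late saddle point, with C6-H6 stretched well past its normal length and H5-H6 already close to free dihydrogen.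

Now the energies. What follows is free energy (low modes after Grimme, 1 M) at ωB97M-V/def2-TZVP on geometries from B3LYP-D3(BJ)/def2-SVP in the gas phase wherever nothing else is named, with each barrier counted from the minimum at the reactant end of the path. The saddle point of this step has a single imaginary frequency of 1370i cm-1, and the path runs in one stage. With the saddle point and the minima on both sides kept as optimised at B3LYP-D3(BJ)/def2-SVP, the barrier in free energy (low modes after Grimme, 1 M) above the minimum at the reactant end of the path in the gas phase comes to 56.5 kcal/mol at B3LYP-D3(BJ)/def2-SVP, 61.0 kcal/mol at M06-2X/def2-TZVP, 62.0 kcal/mol at ωB97X-D/def2-SVP, 61.7 kcal/mol at ωB97X-D/def2-TZVP and 59.9 kcal/mol at ωB97M-V/def2-TZVP. The blind forecast of 58.0 kcal/mol for the barrier in free energy (low modes after Grimme, 1 M) above the minimum at the reactant end of the path at ωB97M-V/def2-TZVP//B3LYP-D3(BJ)/def2-SVP in the gas phase came out 1.9 kcal/mol too low, which counts as a hit.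

Next come the bonds that lose hydrogen. The path opens with a C6-H6 distance of 1.11 Å at the reactant end of the path and arrives at a C6-H6 distance of 1.59 Å at the transition state. The forecast of 1.50 Å for C6-H6 came out 0.09 Å too short, which counts as a hit. The other carbon-hydrogen bond opens with an H5-C5 distance of 1.11 Å at the reactant end of the path and arrives at an H5-C5 distance of 1.57 Å at the transition state. H5-C5 at the transition state, 1.57 Å, and C6-H6, 1.59 Å, are about the same, and along the path C6-H6 and H5-C5 change together. The new bond between the hydrogens ends the path with an H5-H6 distance of 0.76 Å at the product end of the path, and on the way there the calculation has an H5-H6 distance of 0.99 Å at the transition state. The forecast of 0.97 Å for H5-H6 came out 0.02 Å too short, which counts as a hit.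

How far has each bond come? The charges are IAO charges and the bond orders are of Wiberg's kind, in the IAO basis, at B3LYP-D3(BJ)/def2-SVP. Among the bonds to hydrogen the calculation has H5-H6 with a bond order of 0.49 at the transition state, H5-C5 with a bond order of 0.40 and C6-H6 with a bond order of 0.39. Within the ring it has C5-C1 with a bond order of 1.34, C4-C6 with a bond order of 1.41 and C1-C4 with a bond order of 1.43. The departing atom H5 has 0.12 e on H5 at the reactant end of the path, and then 0.01 e on H5 at the transition state. Its partner H6 has 0.13 e on H6 at the reactant end of the path, and then 0.01 e on H6 at the transition state. H5-C5 has covered 58% of the way to its product bond order, and C6-H6 has covered 59% of the way to its product bond order. At the transition state, C6-H6 and H5-C5 are about equally far along. H5-H6 has covered 49% of the way to its product bond order at the transition state. The step as a whole has a synchronicity of 0.95 at the transition state. On average the three forming and breaking bonds stand at 55% of their change in bond order at the transition state. As for the place of the saddle point along the path, the blind forecast that the transition state would be late does not hold: the saddle point is central.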